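Let us put the step on the board: `Brc1ccc([B:7](c2ccc(Br)cc2)[CH2:6][C:5]#[N:8])cc1>>Brc1ccc([B:7](c2ccc(Br)cc2)[N:8]=[C:5]=[CH2:6])cc1`. The forecaster pictured boron's empty p orbital over the pi system of the nitrile as boron slid from one end to the other. As drawn, from left to right, this step is a 1,3 shift of boron from carbon to nitrogen in alpha-boryl nitriles.

We read the drawing together. On the left, B7 carries two para-bromophenyl groups and the methylene carbon C6, and C6 is joined to C5, the carbon of the cyano group. On the right, B7 carries the same two aryl groups and is bonded to N8, and C5 is doubly bonded to both N8 and C6. So B7-N8 forms and B7-C6 breaks, C6-C5 rises to a double bond, and C5-N8 goes from a triple bond to a double bond.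

How high is the climb, and what does the top look like? The forecaster reasoned that the bromophenyl groups would supply some pi donation into the vacant orbital on B7, and that this would slightly raise the cost of reaching the bridged geometry. The forecaster judged that the remote para bromines would be a small help to the boron. The forecaster thought that the nitrile would be a poor pi donor and that the nitrogen lone pair could not reach boron until the shift was underway. The forecaster concluded that the barrier should still be reachable thermally. The forecaster reasoned that a strong boron-nitrogen bond would be gained and a very stable nitrile lost, and it concluded that the transition state should sit roughly midway. The forecaster expected a stretched B7-C6 and a B7-N8 that was still long.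

Now we turn to the calculation. Energies are given in free energy (harmonic, 1 atm) at PBE0-D3(BJ)/def2-SVP//B3LYP-D3(BJ)/def2-SVP in the gas phase and a barrier is counted from the minimum at the reactant end of the path, unless something else is named. The saddle point has a single imaginary frequency of 282i cm-1, and the path has a single stage. The calculation puts the climb at a barrier of 24.2 kcal/mol in free energy (harmonic, 1 atm) above the minimum at the reactant end of the path at PBE0-D3(BJ)/def2-SVP//B3LYP-D3(BJ)/def2-SVP in the gas phase. The blind forecast of 24.0 kcal/mol for the barrier in free energy (harmonic, 1 atm) above the minimum at the reactant end of the path at PBE0-D3(BJ)/def2-SVP//B3LYP-D3(BJ)/def2-SVP in the gas phase came out 0.2 kcal/mol too low, which counts as a hit. Over the whole step we note a reaction energy of -7.2 kcal/mol in free energy (harmonic, 1 atm) between the minima at the two ends of the path at PBE0-D3(BJ)/def2-SVP//B3LYP-D3(BJ)/def2-SVP in the gas phase.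

Next we draw in the geometry. For the bond between boron and carbon we begin with B7-C6 at 1.61 Å at the reactant end of the path. The optimised saddle point has B7-C6 at 2.04 Å at the transition state. The forecast of 1.85 Å for B7-C6 came out 0.19 Å too short. For the bond to nitrogen we write down B7-N8 at 1.41 Å at the product end of the path. The saddle point brings B7-N8 at 1.71 Å at the transition state. The forecast of 1.80 Å for B7-N8 came out 0.09 Å too long, which counts as a hit.

We go on to the electrons. By bond order is meant the Wiberg bond order in the IAO basis, by charge the IAO charge, at B3LYP-D3(BJ)/def2-SVP. On the board we write a bond order of 0.59 for B7-N8 at the transition state beside a bond order of 0.45 for B7-C6. The two remaining bonds of the chain stand as a bond order of 1.37 for C6-C5 and a bond order of 2.21 for C5-N8. For the charges we pair each atom with itself, and boron gives B7 with a charge of 0.27 e at the reactant end of the path and B7 with a charge of 0.28 e at the transition state. The methylene carbon gives C6 with a charge of -0.41 e at the reactant end of the path and C6 with a charge of -0.35 e at the transition state. The nitrogen gives N8 with a charge of -0.25 e at the reactant end of the path and N8 with a charge of -0.24 e at the transition state.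

What moves at the saddle point? Of the stretching of the two forming and breaking bonds in the imaginary mode, B7-C6 makes up 78%. Likewise, of the stretching of the two forming and breaking bonds in the imaginary mode, B7-N8 makes up 22%.

How far have the bonds come? B7-N8 stands at 47% of its change in bond order at the transition state, and B7-C6 stands at 58% of its change in bond order. On average the two forming and breaking bonds stand at 52% of their change in bond order. The blind forecast that the transition state would be central holds: this is a central transition state.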